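Student: What actually happens to the atoms in this step?

Tutor: Start with the drawing, because everything we can ask comes from it: `O=[N+]([O-])c1ccc(-c2ccc[c:5]([N+:9]#[C-:8])c2)cc1>>O=[N+]([O-])c1ccc(-c2ccc[c:5]([C:8]#[N:9])c2)cc1`. On the left, C5 is a carbon of a benzene ring, and it carries N9, which is tied by a triple bond to the terminal carbon C8. The drawing gives N9 a formal plus charge and C8 a formal minus charge. The two ring atoms next to C5 bear no substituent. Meta to C5, the same ring carries a second benzene ring, and that second ring has a nitro group para to the link between the rings. On the right, C8 sits on C5 and N9 is the terminal atom, and the triple bond is drawn on both sides.

The step drawn here, read from left to right, is a rearrangement of an isocyanide to a nitrile.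

So C5-C8 forms and C5-N9 breaks. That leaves some open questions. How long are these two bonds at the transition state, how far has each come, and where does that point lie between the two ends?

Take the lengths. The path opens with C5-N9 measuring 1.38 Å at the reactant end of the path. The optimised transition state has lengths of 1.64 Å for C5-C8 and 1.78 Å for C5-N9 at the transition state, and the path closes with C5-C8 measuring 1.44 Å at the product end of the path.

Now for how far each bond has come. By bond order is meant the Wiberg bond order in the IAO basis, by charge the IAO charge, at B3LYP-D3(BJ)/def2-SVP. The transition state has a C5-C8 bond order of 0.68 at the transition state and a C5-N9 bond order of 0.45. C5-C8 stands at 62% of its change in bond order, and C5-N9 stands at 59% of its change in bond order. The calculation assigns the step a synchronicity of 0.98 at the transition state. Along the path the bonds change in one stage.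

Where on the way does it lie? The saddle point is late.

What motion carries the atoms across? The structure has a single imaginary frequency of 398i cm-1. Of the stretching of the two forming and breaking bonds in the imaginary mode, C5-N9 makes up 79%.

Does charge shift on the atom that lets go of the ring? N9 starts with a charge of -0.10 e on N9 at the reactant end of the path and arrives at a charge of -0.17 e on N9 at the transition state. Its old partner C5 has a charge of 0.09 e on C5 at the reactant end of the path and then a charge of 0.10 e on C5 at the transition state.

That leaves the energies. Unless something else is named, an energy here is a free energy (low modes after Grimme, 1 M) at ωB97M-V/def2-TZVP on geometries from B3LYP-D3(BJ)/def2-SVP in the gas phase, and a barrier is counted from the minimum at the reactant end of the path. How high is the climb? It comes out as a barrier of 35.6 kcal/mol in free energy (low modes after Grimme, 1 M) above the minimum at the reactant end of the path at ωB97M-V/def2-TZVP//B3LYP-D3(BJ)/def2-SVP in the gas phase.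

And where does the step end? The profile closes with a reaction energy in free energy (low modes after Grimme, 1 M) between the minima at the two ends of the path at ωB97M-V/def2-TZVP//B3LYP-D3(BJ)/def2-SVP in the gas phase that comes to -19.1 kcal/mol.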